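Look first at what the forecaster had in front of it: the two structures, the bonds that change, the level, the medium and the question asked. It had seen nothing of the calculation, neither an energy nor a length. Here is the step as drawn: `C[N+:9](=[CH2:7])[CH2-:1].FC(F)[C:3]1=[CH:6]CCC1>>C[N:9]1[CH2:7][C@:3]2(C(F)F)CCC[C@@H:6]2[CH2:1]1`. The step drawn here, read from left to right, is a 1,3-dipolar cycloaddition of an azomethine ylide to an alkene. The ring that holds the reacting double bond sits under the dipole's middle atom, and the group on that ring's reacting carbon points away from that atom. Partner A is `[CH2:7]=[N+:9]([CH2-:1])C`, which bears C1, C7 and N9, and partner B is `FC(F)[C:3]1=[CH:6]CCC1`, which bears C3 and C6.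

What can you read off the drawing? Two bonds form, C7-C3 and C1-C6. C3-C6 drops to a single bond, and so does C7-N9. The difluoromethyl group stands on C3, and C6 carries a hydrogen. The product has two fused five-membered rings, and one of them holds the nitrogen.

What would you guess from that alone? The forecaster reasoned that partner A was an electron-rich dipole. It reasoned that partner B was only weakly activated, since the difluoromethyl group would pull electrons inductively without strong conjugation. It judged that the trisubstituted double bond would add resistance at C3. The forecaster concluded that these features would set the barrier above the complex of the two partners.

And the two new bonds? The forecaster expected them to be unequal. It reasoned that C6 would be the better site for the carbanion-like end C1, with C3 left slightly short of electrons. C1-C6 should be the shorter of the two. It expected C7-C3 to stay longer at the substituted carbon.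

What should the transition state look like? The forecaster argued that a strongly exothermic step would leave both new bonds still long at that point. It concluded that the transition state would be early.

Now turn to the calculation, and begin with the geometry. The optimised structure has C7-C3 at 2.56 Å at the transition state. The forecast of 2.45 Å for C7-C3 came out 0.11 Å too short, which counts as a hit. The other new bond comes in with C1-C6 at 2.50 Å. The forecast of 2.22 Å for C1-C6 came out 0.28 Å too short. Set side by side, C7-C3 at the transition state, 2.56 Å, is longer than C1-C6, 2.50 Å. At the other end of the path you find C7-C3 at 1.57 Å at the product end of the path and C1-C6 at 1.54 Å.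

How far have these bonds come? Bond orders are Wiberg bond orders in the IAO basis and charges are IAO charges, at B3LYP-D3(BJ)/def2-SVP. The transition state shows a C7-C3 bond order of 0.20 at the transition state and a C1-C6 bond order of 0.24. Elsewhere in the reacting ring you see a C3-C6 bond order of 1.61, a C7-N9 bond order of 1.36 and an N9-C1 bond order of 1.33. C7-C3 has made 20% of its change in bond order, and C1-C6 has made 23% of its change in bond order. On average the two forming bonds stand at 22% of their change in bond order. C1-C6 and C7-C3 are about equally far along at the transition state, with a synchronicity of 0.93 at the transition state. The blind forecast that the transition state would be early holds: the transition state is early.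

What does it cost to reach this shape? One convention comes in here: energies are given in electronic energy at PBE0-D3(BJ)/def2-TZVP//B3LYP-D3(BJ)/def2-SVP in the gas phase and a barrier is counted from the complex of the two partners, unless something else is named. Partner A needs 4.6 kcal/mol of electronic energy to distort partner A into its transition-state shape at B3LYP-D3(BJ)/def2-SVP in the gas phase. Partner B needs 5.8 kcal/mol of electronic energy to distort partner B into its transition-state shape at B3LYP-D3(BJ)/def2-SVP in the gas phase. The two then meet with an electronic interaction energy of -14.5 kcal/mol between the two distorted partners at the transition state at B3LYP-D3(BJ)/def2-SVP in the gas phase. Across the whole path the calculation arrives at a reaction energy of -64.1 kcal/mol at PBE0-D3(BJ)/def2-TZVP//B3LYP-D3(BJ)/def2-SVP in the gas phase, in electronic energy, between the minima at the two ends of the path.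

So how high is the barrier? The barrier in electronic energy above the complex of the two partners in the gas phase, always with the saddle point and the minima on both sides as optimised at B3LYP-D3(BJ)/def2-SVP, comes to 3.2 kcal/mol at B3LYP-D3(BJ)/def2-SVP, 2.8 kcal/mol at M06-2X/6-31G(d), 5.0 kcal/mol at M06-2X/def2-TZVP, 4.8 kcal/mol at ωB97M-V/def2-TZVP and 3.3 kcal/mol at PBE0-D3(BJ)/def2-TZVP. The blind forecast of 15.5 kcal/mol for the barrier in electronic energy above the complex of the two partners at PBE0-D3(BJ)/def2-TZVP//B3LYP-D3(BJ)/def2-SVP in the gas phase came out 12.2 kcal/mol too high.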